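The forecaster thought first of a group transfer through a ring of reacting atoms. The two reactants are `C[C:6]#[N:9]` and `C[CH:3](N)[CH2:4][NH2:5]`, and the products are `C/[C:6](=[N:9]/[H])[CH:3](C)N` and `[NH:5]=[CH2:4]`. Read off the drawn structures, C3-C6 forms and H5-N9 forms, while C3-C4 breaks and N5-H5 breaks. In the reactant C3 carries a methyl group and an amino group, and C4 is the methylene carbon between C3 and N5. In the product side C4 and N5 make up the small imine, and C6 is bonded to C3, to its own methyl group and to N9.

The forecaster reasoned that the cyano group should be a weak acceptor because its triple bond is strong. It thought that the carbon arriving at the cyano carbon would not be an especially rich nucleophile. The forecaster judged the carbon-carbon bond to be given up an ordinary one, which it thought would be only mildly weakened by the neighbouring nitrogen atoms. It reasoned further that the bonds made and the bonds given up should roughly balance, so that the products would offer no great gain. From these arguments a high barrier was expected, of the kind the forecaster assumed for an uncatalysed exchange of single bonds. For the geometry, the forecaster pictured a new carbon-carbon contact that would remain long at the transition state. The hydrogen, it thought, should by contrast stand close to the cyano nitrogen. The forecaster concluded that the transition state would be central.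

The energies are electronic energies at B3LYP-D3/TZVP in the gas phase, each side as the set optimised it, each molecule on its own: the energies and the saddle point come from the RGD1 data set, which assigned the saddle point to this reaction with a trained classifier and reports no path followed from it at a DFT level. Ours are the bond orders (Wiberg, IAO basis) and the IAO charges, at B3LYP-D3(BJ)/def2-SVP on the set's geometries.

The reacting atoms C3, C4, N5, H5, N9 and C6 form a ring of six atoms at the transition state. The carbon-carbon contact between the two reactants is the natural place to begin. The optimised saddle point has C3-C6 at 2.08 Å at the transition state, with a bond order of 0.45 for C3-C6. On this distance, the forecast of 2.10 Å for C3-C6 was 0.02 Å too long, which counts as a hit.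

The hydrogen comes next. In the same structure the calculation places H5-N9 at 1.72 Å, beside N5-H5 at 1.06 Å. For the contact between hydrogen and the cyano nitrogen: the forecast of 1.30 Å for H5-N9 was 0.42 Å too short. The bond orders around H5 can be set beside that of the new carbon-carbon bond: the bond order of H5-N9 at the transition state, 0.16, is smaller than that of C3-C6, 0.45. The other bond of H5 has a bond order of 0.73 for N5-H5 at the transition state.

What remains of the ring is the carbon-carbon bond of the diamine and the two carbon-nitrogen bonds. The computed structure shows C3-C4 at 2.78 Å, and the bond order of N5-H5 at the transition state, 0.73, is larger than that of C3-C4, 0.21. The two carbon-nitrogen bonds carry a bond order of 1.56 for C4-N5 at the transition state and a bond order of 2.41 for C6-N9.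

Expressed as shares of each bond's change between the reactant and product pictures, the four bonds divide as follows. C3-C4 stands at 78% of its change in bond order, and C3-C6 stands at 47% of its change in bond order. For the two bonds to hydrogen, N5-H5 stands at 22% of its change in bond order, and H5-N9 stands at 18% of its change in bond order. Among the carbon-carbon bonds, at the transition state, C3-C4 is further along than C3-C6. The overall measure is an average: on average the four forming and breaking bonds stand at 41% of their change in bond order at the transition state. As to where the saddle point stands between the two sides, the blind forecast that the transition state would be central holds: this is a central transition state.

The energies close the account. The two products lie at a 17.5 kcal/mol reaction energy. At this level the reaction is more uphill than the rough balance that the forecaster expected. The back reaction meets a 60.1 kcal/mol reverse barrier above the separate products. In the forward direction the calculation yields a barrier above the separate reactants that comes to 77.6 kcal/mol. The blind forecast of 55.0 kcal/mol for the barrier was 22.6 kcal/mol too low. A second calculation, at the more reliable ωB97M-V/def2-TZVP//B3LYP-D3(BJ)/def2-SVP and with each molecule at its lowest located minimum, gives this step a forward barrier of 87.7 kcal/mol.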